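`Fc1cc(F)cc([C@H:2]2[CH:8]=[CH:5][O:6]2)c1`

A difluorophenyl group sits directly on C2, with its two fluorines meta to that carbon, and one hydrogen completes C2: `Fc1cc(F)cc([C@H:2]2[CH:8]=[CH:5][O:6]2)c1>>Fc1cc(F)cc(/[CH:2]=[CH:8]/[CH:5]=[O:6])c1`. As drawn, from left to right, this step is a four-electron ring opening of a 2H-oxete. The reactant holds a four-membered ring of one oxygen and three carbons. In that ring, C2 is the saturated carbon and a stereocentre as drawn, bonded to both O6 and C8. C8 and C5 share the double bond and each carries one hydrogen. O6 is the ether oxygen between C2 and C5. The product is an open-chain unsaturated aldehyde, with C5 as the aldehyde carbon. The one bond that breaks is O6-C2. O6-C5 rises to a double bond, the carbonyl of the aldehyde. C8-C2 rises to a double bond, drawn with the aryl group and the aldehyde group trans across it. C5-C8 drops to a single bond. The stereocentre at C2 is gone in the product. Barriers are told in electronic energy, at B3LYP-D3(BJ)/def2-SVP; no structure was relaxed in a solvent model: each such model acts on the gas-phase geometries as they are; a barrier is counted from the reactant at its lowest located minimum. In the gas phase this step's barrier is 17.9 kcal/mol; in a conductor-like polarizable continuum model of toluene it is 17.2 kcal/mol: the change of medium shifts the barrier by -0.7 kcal/mol. Looking at all 318 counted steps of this class, the median of the shifts is -0.9 kcal/mol, and -1.3 kcal/mol to -0.4 kcal/mol is the span of eight in ten; this step is one of the counted; it lies within that span. As for a further step of this class, take 0.9 kcal/mol off the value in the gas phase, and the result estimates that step's barrier in the conductor-like model of toluene; that estimate has a margin of 0.5 kcal/mol (so far does the span reach from its median); the margin takes up the spread of the shift: how near a continuum model comes to a real solvent is another matter; with 0.5 kcal/mol of margin on 0.9 kcal/mol, eight cases of ten share the sign of the shift, while its size runs from -1.3 kcal/mol to -0.4 kcal/mol. Carried out on this step, the rule gives 17.9 kcal/mol less 0.9 kcal/mol, that is 17.0 kcal/mol, while the conductor-like model of toluene gives 17.2 kcal/mol, a distance of 0.2 kcal/mol, inside the margin; with nothing taken off the gap would be 0.7 kcal/mol.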